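The forecaster reasoned that we face a four-centre fragmentation with the hydrogen handed straight across the breaking ring bond. Let us put the structures up so we can see what it saw. The reactant is `C[C:8]1(C)NC(O)[CH:7]1[OH:2]`, a four-membered ring holding one nitrogen. C8 carries two methyl groups and sits next to the nitrogen. C7 carries the hydroxyl group made of O2 and H2. The product is `C[CH:8](C)NC(O)[CH:7]=[O:2]`, an open chain. Reading one drawing against the other, C8-C7 breaks, O2-H2 breaks, C8-H2 forms, and C7-O2 rises to a double bond. The reacting atoms O2, H2, C8 and C7 form a ring of four atoms at the transition state.

Now the reasoning toward the barrier. The forecaster thought that a hydrogen shift through so small a ring would be geometrically awkward and orbitally unfavourable. It reasoned that opening the ring should give some of that cost back. The forecaster argued that C8 would take on carbanion-like character while the ring bond goes, and that the neighbouring nitrogen and the two methyl groups would destabilise this. The forecaster judged that the hydroxyl group on the other ring carbon next to C7 would offer no useful conjugation to the new carbonyl group. The forecaster concluded that the barrier should be high, yet somewhat under that of a plain unassisted shift of this kind.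

Then the geometry. The forecaster reasoned that C8 would become basic enough to take H2 only once the ring bond was substantially broken, so it expected a long C8-C7 distance at the saddle point. For O2-H2 it expected a distance stretched beyond a normal hydroxyl bond, with the hydrogen not yet delivered to C8. With the ring bond mostly gone and the carbonyl group largely made, the forecaster pictured a late transition state.

We turn to the optimised structures and take the ring bond to begin with. The reactant minimum has C8-C7 at 1.57 Å at the reactant end of the path, and at the saddle point we find C8-C7 at 1.95 Å at the transition state. On this distance, the forecast of 2.15 Å for C8-C7 came out 0.20 Å too long. Next we look at the hydroxyl bond, which starts as O2-H2 at 0.97 Å at the reactant end of the path and appears as O2-H2 at 1.32 Å at the transition state. The forecast of 1.30 Å for O2-H2 came out 0.02 Å too short, which counts as a hit. The new bond to hydrogen shows up as C8-H2 at 1.51 Å, against C8-H2 at 1.11 Å at the product end of the path.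

How high is the climb? We fix our convention once: energies are given in electronic energy at ωB97M-V/def2-TZVP//B3LYP-D3(BJ)/def2-SVP in the gas phase, unless something else is named, and a barrier is counted from the minimum at the reactant end of the path. The calculation gives a 78.7 kcal/mol barrier in electronic energy above the minimum at the reactant end of the path at ωB97M-V/def2-TZVP//B3LYP-D3(BJ)/def2-SVP in the gas phase. Set against that number, the blind forecast of 55.0 kcal/mol for the barrier in electronic energy above the minimum at the reactant end of the path at ωB97M-V/def2-TZVP//B3LYP-D3(BJ)/def2-SVP in the gas phase came out 23.7 kcal/mol too low. For the whole step we get a reaction energy of -10.4 kcal/mol in electronic energy between the minima at the two ends of the path at ωB97M-V/def2-TZVP//B3LYP-D3(BJ)/def2-SVP in the gas phase.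

What remains is where the saddle point lies along the way from ring to chain. For that we need bond orders, and by bond order is meant the Wiberg bond order in the IAO basis, by charge the IAO charge, at B3LYP-D3(BJ)/def2-SVP. Bond by bond, O2-H2 has made 71% of its change in bond order at the transition state, and C8-C7 has made 52% of its change in bond order. For the new bond, C8-H2 has made 20% of its change in bond order. Over the set, on average the three forming and breaking bonds stand at 48% of their change in bond order. As to the position, the blind forecast that the transition state would be late does not hold: the saddle point is central.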